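I start with what sits around the atoms that react. The selenide `C[Se]c1c(F)c(F)c(F)c(F)c1F` has a selenium atom with two groups on it: a methyl group and a benzene ring that carries five fluorine atoms. The other molecule, the peracid `CC(=O)OO`, has a methyl group on a carbonyl carbon, and that same carbon holds a chain of two oxygens with a hydrogen at its outer end.

With labels on the reacting atoms, the step is drawn as `C[Se:2]c1c(F)c(F)c(F)c(F)c1F.C[C:8](=[O:7])[O:6][OH:9]>>C[Se@:2](c1c(F)c(F)c(F)c(F)c1F)=[O:9].C[C:8]([OH:7])=[O:6]`. As drawn, from left to right, this step is an oxidation of a selenide to the selenoxide by a peracid.

In that drawing, Se2 is the selenium and C8 is the carbonyl carbon. O7 is the oxygen double-bonded to C8, and O6 is the one single-bonded to it. O6 is joined to O9, and O9 carries H9. On the right-hand side, Se2 still has its methyl group and its ring and now carries O9 as well, while O7 carries the former H9 in the acid. Se2-O9 and H9-O7 are new bonds, and O9-H9 and O9-O6 break. In the drawing, C8-O7 drops to a single bond and O6-C8 rises to a double bond.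

Two things are open for anyone planning around this step: the place of the transition state on the path, and the order in which these bonds change.

Along the path, the bond orders are of Wiberg's kind, in the IAO basis and the charges are IAO charges. The setting, unless another is named: electronic energy, B3LYP-D3(BJ)/def2-SVP, the gas phase, with a barrier measured from the complex of the two partners.

Watch the bonds around O9 and H9: Se2-O9, H9-O7, O9-H9 and O9-O6. In the calculation, 2% of the way along the stretch of the path in which the bonds change, the electronic energy at B3LYP-D3(BJ)/def2-SVP in the gas phase lies 9.2 kcal/mol above the complex of the two partners; Se2-O9 measures 2.58 Å (bond order 0.08), H9-O7 measures 1.75 Å (0.10), O9-H9 measures 0.99 Å (0.74), O9-O6 measures 1.47 Å (0.90).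

Where does the transition state lie? The transition state lies at 47% of the stretch of the path in which the bonds change. The climb to it comes out as a barrier that comes to 16.8 kcal/mol above the complex of the two partners, in electronic energy at B3LYP-D3(BJ)/def2-SVP in the gas phase. Beside it stands a barrier that comes to 24.8 kcal/mol above the complex of the two partners, in electronic energy at ωB97M-V/def2-TZVP//B3LYP-D3(BJ)/def2-SVP in the gas phase.

How far have the four bonds moved at that stage? The four forming and breaking bonds have made 30% of their change in bond order at the transition state, on average: by that measure (under 40% early, over 60% late) it is early; where it lies on the way, in per cent of the stretch, is another measure. Which has come further there, Se2-O9 or H9-O7? At the transition state, Se2-O9 is further along than H9-O7. And how do O9-O6 and O9-H9 compare at that point? At the transition state, O9-H9 is less advanced than O9-O6.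

Do the bonds change together or one after the other? Along the path H9-O7 lags behind Se2-O9, and along the path O9-H9 lags behind O9-O6. Along the path H9-O7 and O9-H9 change together. The path runs in one stage.

At what stage does the hydrogen make its move? H9-O7 reaches half of its change at 86% of the stretch of the path in which the bonds change, and O9-H9 reaches half of its change at 86% of that stretch. And where do the two bonds at the other side of O9 stand on that scale? Se2-O9 reaches half of its change at 56% of that stretch, and O9-O6 reaches half of its change at 45% of that stretch.

Now look at H9 and its two oxygens, O9 and O7, and at O6 as well. Along the path, 77% of the way along the stretch of the path in which the bonds change, the electronic energy at B3LYP-D3(BJ)/def2-SVP in the gas phase lies 12.9 kcal/mol above the complex of the two partners; Se2-O9 measures 1.91 Å (bond order 0.80), H9-O7 measures 1.47 Å (0.26), O9-H9 measures 1.09 Å (0.60), O9-O6 measures 2.15 Å (0.19).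

Still, at 77% of that stretch the path is not yet at its end: the energy there lies 45.3 kcal/mol above the minimum at the product end of the path. The step has a -32.4 kcal/mol reaction energy between the minima at the two ends of the path, in electronic energy at B3LYP-D3(BJ)/def2-SVP in the gas phase.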